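Student: Which bonds change in `CC/[N:8]=[C:7](\C)[N:6](COC)[C:1](C)=O>>CC[N:8](/[C:7](C)=[N:6]/COC)[C:1](C)=O`, and what does the calculation give for its barrier?

Tutor: C1-N8 has to form and C1-N6 has to break. As drawn, from left to right, this step is a 1,3-shift of an acyl group between the two nitrogens of an amidine. Take the reactant atom by atom. N8 carries an ethyl group and is double-bonded to C7. C7 carries a methyl group and is joined by a single bond to N6. N6 has three neighbours: C7, the carbon of a methoxymethyl group, and C1. C1 is the carbonyl carbon of an acetyl group, bonded to its oxygen and to a methyl group. The product is also an amidine, with the acetyl group on N8. N8 there has three neighbours: the ethyl carbon, C1 and C7. N6 has two: C7 and the methoxymethyl carbon. Between the same two nitrogens and C7, N6-C7 rises to a double bond and C7-N8 drops to a single bond.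

Every structure stays as optimised in the gas phase; a solvent model changes the energy alone; barriers are told in electronic energy, at B3LYP-D3(BJ)/def2-SVP; every barrier is taken from the reactant at its lowest located minimum. This step's barrier stands at 31.8 kcal/mol in the gas phase and at 28.1 kcal/mol in a conductor-like polarizable continuum model of acetonitrile; the shift with the change of medium is -3.7 kcal/mol. Taking the 86 counted steps of the class together, the median shift of the barrier is -2.1 kcal/mol; eight of ten lie between -3.8 kcal/mol and -0.8 kcal/mol; this step is one of the counted; it lies within that span. Turning to a further step of this class, to get the barrier in the conductor-like model of acetonitrile, take 2.1 kcal/mol off the one in the gas phase, plus or minus 1.7 kcal/mol, the span's greatest distance from the median; what the margin covers is the shift's spread among the counted steps, not a model's error; more than half of the median shift is margin here (1.7 kcal/mol of 2.1 kcal/mol): the direction carries to a further step, the size much less so. On the present step 31.8 kcal/mol less 2.1 kcal/mol comes out at 29.7 kcal/mol, beside 28.1 kcal/mol computed in the conductor-like model of acetonitrile, so that 1.6 kcal/mol lies between the two, inside the margin; the barrier in the gas phase, left as it is, lies 3.7 kcal/mol from the value computed in the conductor-like model of acetonitrile.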